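How high is the barrier of the step `O=C(OC[C@]1([OH:2])C=C[C@@H](O)[C@H](O)[C@H]1OC(=O)c1ccccc1)c1ccccc1.CC(C)[C:4](=O)[n+:8]1ccc(N2CCCC2)cc1.CC(=O)[O-:7]>>CC(C)[C:4](=O)[O:2][C@@]1(COC(=O)c2ccccc2)C=C[C@@H](O)[C@H](O)[C@H]1OC(=O)c1ccccc1.CC(=O)[OH:7].c1c[n:8]ccc1N1CCCC1`, and how long are C4-N8 and O2-H2 at its transition state?

The forecaster thought of a single concerted but asynchronous event, with the acetate acting as a base bound between the alcohol and the cation. The forecaster was shown the drawings, the bonds that change, the method and the questions, but no number. As drawn, O2 is the hydroxyl oxygen on a carbon of a six-membered ring, and that carbon also bears the benzoyloxymethyl group. The neighbouring ring carbon bears a benzoate ester group. In the cation, C4 is the carbonyl carbon of an isobutyryl group bound to the ring nitrogen N8, and O7 is the charged oxygen of the acetate.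

The forecaster pictured a tight ion pair, with the acetate bound to the hydroxyl group and lying over the pyridinium ring. It reasoned that this ion pair should be strongly stabilised in the gas phase, and that charge neutralisation would be only partly developed at the transition state. The isobutyryl pyrrolidinopyridinium should be a potent electrophile and the acetate a powerful base, and the forecaster reasoned that this would lower the demand. The forecaster judged that the main penalty would come from the groups flanking the tertiary oxygen O2 and from the isopropyl group shielding C4. Nearby hydroxyl and ester groups might offer stabilising contacts, but reorganising the ion pair would cost energy.

The forecaster reasoned that the pyridine would be a good leaving group once O2 had gained electron density, so C4-N8 should be clearly stretched at the transition state. It reasoned that the alcohol would become much more acidic as O2 bonded to the cationic carbon, so the proton should be advanced toward the acetate. The forecaster expected H2 to sit not far past the midpoint.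

As drawn, the step is an acyl transfer from an acyl pyridinium ion to an alcohol, with a carboxylate taking the proton. The neural network potential OrbMol v2 provided geometries and energies. The potential stands in for ωB97M-V with def2-TZVPD. The electronic energies were corrected by a small network trained on related steps at the potential's target DFT level. The zero is the minimum at the start of the path, with gas-phase electronic energy; at the start of the path the molecules lie together as one complex.

The step as a whole carries an energy of reaction of 0.2 kcal/mol from start to end of the path, the products staying together as one complex. The calculation arrives at an activation barrier of 20.3 kcal/mol. On this height, the blind guess of 14.0 kcal/mol for the barrier ended up 6.3 kcal/mol too low. The start is one located arrangement of the partners, in one conformer, which need not be the lowest.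

The Wiberg bond orders were computed with GFN2-xTB. The new carbon-oxygen bond shows O2-C4 measuring 2.04 Å at the transition state and a bond order of 0.31 for O2-C4. The product has O2-C4 of length 1.37 Å at the path's product end. The new bond to the acetate oxygen shows H2-O7 at 1.07 Å at the transition state and a bond order of 0.64 for H2-O7. The product has H2-O7 at 0.98 Å in the path's last minimum.

The bond to the pyridine nitrogen comes next, with a bond order of 0.82 for C4-N8 at the transition state. The calculation sets C4-N8 measuring 1.46 Å at the path's start beside C4-N8 at 1.53 Å at the transition state. The forecast of 1.75 Å for C4-N8 came out 0.22 Å too long.

The remaining bond has a bond order of 0.19 for O2-H2. The optimised structures give O2-H2 at 1.01 Å in the path's first minimum beside O2-H2 at 1.43 Å in the transition structure. The guess of 1.25 Å for O2-H2 turned out 0.18 Å too short. Electronic energies include no zero-point energy, while a hydrogen moves in this step. The path ends with the pyridine off the carbon, and a shallow adduct in between cannot be ruled out at the reference level.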